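`[Au+:4]<-1(<-[P:3](C)(C)c2ccccc2)<-[C:5](#[C:2]1C)c1cn(c(=O)nc1[NH2:1])[C@@H]1O[C@H](COC(=O)OCCCC)SC1>>[Au:4](<-[P:3](c1ccccc1)(C)C)[C:5]1c2cn([C@H]3CS[C@H](O3)COC(=O)OCCCC)c(nc2[NH2+:1][C:2]=1C)=O`

I start at the far end, the butyl chain. A carbonate joins it to a methylene group. That methylene sits on the ring carbon between oxygen and sulfur. Across the oxygen, the next ring carbon holds the pyrimidinone through a ring nitrogen. I walk round the pyrimidinone past its carbonyl. One carbon carries the amino group N1, and the neighbouring carbon carries the alkyne. The alkyne starts at C5 and ends at C2, which carries a methyl group. Au4 sits on both C5 and C2. At the start Au4 bears dimethylphenylphosphine. The whole is a cation with one charge, computed without a counterion. By the drawing, C2-N1 forms, and Au4-C2 breaks. What happens here is the attack of an ortho heteroatom on an aryl alkyne bound to gold. That builds a new ring on the pyrimidinone, through N1, C2 and C5. Energies and coordinates are those of OrbMol v2 (a neural network potential). Now for the forecast.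

The forecaster saw the structures, the type of step, the method and a remark on the start, and no number. The forecaster pictured the gold slipped side-on toward C5, with the methyl group helping C2 carry positive charge and opening it to attack. The forecaster judged that the electron-rich phosphine made the cationic gold a moderate activator and promised a firm hold on the alkyne in the start minimum. It reasoned that N1 was a poor nucleophile, its electrons delocalised into the electron-poor ring, and that forming the new ring demanded hard bending at both alkyne carbons. Those two burdens pointed the forecaster to a substantial barrier. The forecaster judged that the product held an acidic ammonium nitrogen with nothing to relieve it, and that the new sigma bond and the strong gold-vinyl bond paid back only part of that cost, leaving an uphill step. From an uphill step it expected a rather late saddle, with the metal almost single-bound to C5.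

OrbMol v2 approximates ωB97M-V/def2-TZVPD; a small network trained at this level on like steps corrected the electronic energies. Zero-point energy is left out of the electronic energies. Energies are gas-phase electronic energy, counted from the first minimum, save where noted. The computation gives an activation barrier of 19.3 kcal/mol in electronic energy. A single initial conformer lies behind the barrier. For the barrier in electronic energy the forecast was 23.0 kcal/mol, 3.7 kcal/mol too high. I also read off a return barrier of 17.9 kcal/mol in electronic energy. The second minimum sits 1.4 kcal/mol above the first in electronic energy. For the end minus the start in electronic energy the forecast was 8.0 kcal/mol, 6.6 kcal/mol too high. I then turn to 21.0 kcal/mol as the free energy of activation at 298 K and one atmosphere (low modes treated after Grimme). The free energy of the step at 298 K comes to 6.0 kcal/mol. Thermal terms come from the uncorrected potential.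

What does the gold do on C5? Au4-C5 is 2.28 Å at the outset, 2.10 Å at the top and 2.07 Å at the finish. And the alkyne itself? C5-C2 runs from 1.23 Å through 1.27 Å at the top to 1.34 Å. How does the metal swing? The angle Au4-C5-C2 moves from 74° through 113° at the top to 131°. Does the phosphine stay put? The angle P3-Au4-C5 is 174° both at the top and at the finish. How far has N1 come? At the top C2-N1 is 2.21 Å, at the finish 1.53 Å. The guess for C2-N1 in the transition structure, 1.90 Å, lay 0.31 Å too short. What of the bond the gold gives up? Au4-C2 moves from 2.28 Å at the outset to 2.84 Å at the top and to 3.11 Å at the finish. The guess of 2.85 Å for Au4-C2 at the saddle point was 0.01 Å too long.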